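The forecaster thought at once of an acyl azide rearranging, with the alkyl group moving from carbon to nitrogen as dinitrogen departed in a single step.

I write down what is drawn. The reactant is `[N-:5]=[N+:6]=[N:7][C:1](=O)[CH2:3]C1CC1`. C1 carries the carbonyl oxygen, C3 and the azide chain N7, N6, N5. C3 is a methylene carbon, and it bears a cyclopropyl ring. The products are dinitrogen and `O=[C:1]=[N:7][CH2:3]C1CC1`. So C3-N7 forms. C3-C1 breaks. N7-N6 breaks. C1-N7 rises to a double bond. That is my frame, and I keep to it.

Now the forecast, step by step. The forecaster reasoned that a primary carbon would migrate less readily than an aryl or secondary group. It reasoned that the ring one bond away should still lend the migrating carbon some help. The forecaster judged that the loss of so stable a molecule should be a strong driving force. The forecaster inferred a figure for the barrier from these points.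

Then the geometry of the saddle point. The forecaster pictured the migration as fairly synchronous. C3-C1 should be stretched appreciably from a normal single bond. C3-N7 should still be long, since N7 would not yet have acquired the alkyl group. N7-N6 should be elongated but unbroken. The forecaster concluded that the breaking and forming bonds would stand near the midpoint of their change, with nitrogen loss trailing slightly. The transition state should then sit central.

I go to the calculation now. I take my questions in turn: how high, how long, how far along. I fix the convention here: unless something else is named, an energy here is an electronic energy at ωB97M-V/def2-TZVP on geometries from B3LYP-D3(BJ)/def2-SVP in the gas phase, and a barrier is counted from the minimum at the reactant end of the path.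

How high is the climb? The calculation gives a barrier of 26.9 kcal/mol in electronic energy above the minimum at the reactant end of the path at ωB97M-V/def2-TZVP//B3LYP-D3(BJ)/def2-SVP in the gas phase. The blind forecast of 27.0 kcal/mol for the barrier in electronic energy above the minimum at the reactant end of the path at ωB97M-V/def2-TZVP//B3LYP-D3(BJ)/def2-SVP in the gas phase lies 0.1 kcal/mol over the calculated value and counts as a hit. Next comes a -54.4 kcal/mol reaction energy in electronic energy between the minima at the two ends of the path at ωB97M-V/def2-TZVP//B3LYP-D3(BJ)/def2-SVP in the gas phase.

On to the geometry. The optimised saddle point has a single imaginary frequency of 555i cm-1. I take the forming bond. The path ends with a C3-N7 distance of 1.44 Å at the product end of the path, and on the way it passes through a C3-N7 distance of 2.19 Å at the transition state. The forecast of 2.00 Å for C3-N7 is 0.19 Å shorter than the calculated value.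

I stay on the same carbon and take the breaking bond. The path opens with a C3-C1 distance of 1.51 Å at the reactant end of the path and passes through a C3-C1 distance of 1.60 Å at the transition state. The forecast of 1.90 Å for C3-C1 is 0.30 Å longer than the calculated value.

The bond to the departing dinitrogen is my third length. The calculation has an N7-N6 distance of 1.24 Å at the reactant end of the path and then an N7-N6 distance of 1.79 Å at the transition state.

Lengths alone leave me short of a common measure, so I switch to bond orders. For these, the charges are IAO charges and the bond orders are of Wiberg's kind, in the IAO basis, at B3LYP-D3(BJ)/def2-SVP. The computed structure shows C3-N7 with a bond order of 0.16 at the transition state, C3-C1 with a bond order of 0.77 and N7-N6 with a bond order of 0.48. The bond order of C3-C1 at the transition state, 0.77, is larger than that of N7-N6, 0.48. The two bonds that only change order stand at C1-N7 with a bond order of 1.45 at the transition state and N6-N5 with a bond order of 2.87.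

How far along is each? C3-N7 has covered 15% of the way to its product bond order. C3-C1 has covered 21% of the way to its product bond order. N7-N6 has covered 67% of the way to its product bond order. The three forming and breaking bonds have made 34% of their change in bond order on average. The motion itself speaks too: of the stretching of the three forming and breaking bonds in the imaginary mode, N7-N6 makes up 74%. I note the sequence as well: along the path C3-N7 lags behind N7-N6, and along the path C3-C1 lags behind N7-N6. The forecast that nitrogen loss would trail slightly does not hold: nitrogen loss leads. The path runs in one stage.

As for the place of the saddle point between the two ends, the blind forecast that the transition state would be central does not hold: the transition state is early.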